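Which groups sit on or next to the reacting atoms of `CCOC(=O)[C@@H]1[C@@H](C)[C@@H:6]2[CH:5]=[N:3][C@H:7]1[N:4]=[N:2]2>>CCOC(=O)[C@@H]1[C@@H](C)[CH:6]=[CH:5][N:3]=[CH:7]1.[N:2]#[N:4]`? C6 and C7 are the two bridgeheads of a bridged bicycle, and each carries one hydrogen. C6 is bonded to N2, to C5 and to the ring carbon that bears the methyl group. C7 is bonded to N4, to N3 and to the ring carbon that bears the ethyl ester group. N2 and N4 form one bridge of two atoms, and C5 and N3 form another. The two substituted carbons make up the remaining bridge.

Which bonds must change? C6-N2 and N4-C7 break, N2-N4 rises to a triple bond, and the atoms N2 and N4 leave as dinitrogen. The drawn product keeps a six-membered ring. In that ring, C6-C5 gains double-bond character, C7-N3 rises to a double bond and N3-C5 drops to a single bond.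

As drawn, from left to right, this step is a retro-Diels-Alder loss of dinitrogen from the bridged adduct of an azine and an alkene or allene.

At what level was this step located? The saddle point and the minima on both sides were optimised at B3LYP-D3(BJ)/def2-SVP, and each other level here is a single point on those structures. What does going to M06-2X/6-311+G(d,p) do to the barrier, and what does going to PBE0-D3(BJ)/def2-TZVP do?

Unless something else is named, barriers are counted from the reactant at its lowest located minimum and given in electronic energy, in the gas phase, at B3LYP-D3(BJ)/def2-SVP. Take the two single-point levels in turn. With B3LYP-D3(BJ)/def2-SVP as the reference, M06-2X/6-311+G(d,p)//B3LYP-D3(BJ)/def2-SVP gives a barrier, counted from the reactant at its lowest located minimum, that is 2.4 kcal/mol higher, in electronic energy in the gas phase. Now the other one. With B3LYP-D3(BJ)/def2-SVP as the reference, PBE0-D3(BJ)/def2-TZVP//B3LYP-D3(BJ)/def2-SVP gives a barrier, counted from the reactant at its lowest located minimum, that is 2.7 kcal/mol higher, in electronic energy in the gas phase.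

How high is the barrier itself at each level? One set of structures, the saddle point and the minima on both sides as optimised at B3LYP-D3(BJ)/def2-SVP, gives a barrier in electronic energy above the reactant at its lowest located minimum in the gas phase of 8.3 kcal/mol at B3LYP-D3(BJ)/def2-SVP, 10.7 kcal/mol at M06-2X/6-311+G(d,p) and 11.0 kcal/mol at PBE0-D3(BJ)/def2-TZVP.

What separates the two ends of the path, the bicycle on one side and the six-membered ring with dinitrogen on the other? The level of the geometries gives a reaction energy of -29.4 kcal/mol at B3LYP-D3(BJ)/def2-SVP in the gas phase, in electronic energy, between the separate, relaxed molecules of the two sides. The next level brings a reaction energy of -33.4 kcal/mol at M06-2X/6-311+G(d,p)//B3LYP-D3(BJ)/def2-SVP in the gas phase, in electronic energy, between the separate, relaxed molecules of the two sides. The remaining level brings a reaction energy of -25.4 kcal/mol at PBE0-D3(BJ)/def2-TZVP//B3LYP-D3(BJ)/def2-SVP in the gas phase, in electronic energy, between the separate, relaxed molecules of the two sides.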